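`CO[C:8]1=[CH:1][C:9](=O)[C@H:4]1C1CC1`

One bond has to break in this step, C9-C4, and the other three bonds that change stay between the same atoms and alter their order. C9-C1 rises to a double bond, C8-C4 rises to a double bond, and C1-C8 drops to a single bond. The whole change, with labels on the reacting atoms, is `CO[C:8]1=[CH:1][C:9](=O)[C@H:4]1C1CC1>>CO/[C:8]([CH:1]=[C:9]=O)=[CH:4]/C1CC1`.

The reactant is `COC1=CC(=O)[C@H]1C1CC1`, with labels `CO[C:8]1=[CH:1][C:9](=O)[C@H:4]1C1CC1`. It contains a four-membered carbon ring with one carbon-carbon double bond and one ketone carbonyl group. Its second ring is a three-membered ring, the cyclopropyl group. The atoms of the larger ring run C8, C1, C9, C4, and C4 is joined back to C8. C8 carries the methoxy group through its oxygen and is doubly bonded to C1, which carries one hydrogen. C9 is the carbonyl carbon and lies between C1 and C4. C4 is the saturated ring carbon: it carries one hydrogen and the cyclopropyl group, and it is a stereogenic centre. The cyclopropyl group sits on one end of the breaking bond, and the methoxy group sits on the ring carbon joined to that same end.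

The product is `CO/C(C=C=O)=C/C1CC1`, with labels `CO/[C:8]([CH:1]=[C:9]=O)=[CH:4]/C1CC1`, an open chain. Its backbone runs C4, C8, C1, C9 and on to the oxygen, and C9 is doubly bonded both to C1 and to that oxygen, which gives a cumulated carbon-carbon-oxygen unit at the end of the chain. The methoxy group remains on C8. The cyclopropyl group and the hydrogen remain on C4, now an alkene carbon and no longer a stereogenic centre. C1 keeps its hydrogen. As drawn, the methoxy group and the cyclopropyl group stand trans across the double bond between C8 and C4.

As drawn, this reaction is an electrocyclic ring opening of a cyclobutenone to a vinylketene; a card of that class is counted over 42 such reactions that we have computed ourselves, each with a path that joins its two ends; all of them are computed here along the path that forms the new stereogenic double bond in the (E) form, and have an alkyl group as their varied group. Energies are electronic energies at ωB97M-V/def2-TZVP//B3LYP-D3(BJ)/def2-SVP in the gas phase; a barrier counts from the minimum at the reactant end of the path. From 25.0 kcal/mol to 33.3 kcal/mol run the middle eight tenths of the card's barriers; the median of all is 29.1 kcal/mol. The card's test on itself: each member is left out in turn and given the median of the others; the mean absolute error is 2.5 kcal/mol, and 48% of the estimates lie within two kcal/mol. This reaction's own estimate, made without it, is 29.1 kcal/mol. Calculated, the barrier is 30.2 kcal/mol. That lies inside the span of the card's middle eight tenths. The estimate is 1.1 kcal/mol too low; this miss is smaller than the card's mean error, 2.5 kcal/mol. At the saddle point, C9-C4: between 2.09 Å and 2.19 Å in eight of ten of the card's reactions, 2.11 Å by the card's estimate, 2.16 Å in the calculation. By how far its bonds have changed, this is a late transition state.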